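The bonds to be made and broken, read off `CC(C)C[C:2]1=[CH:9][CH2:4][S:7](=O)(=O)[CH2:8][CH:6]=[CH:1]1>>CC(C)C/[C:2]([CH:9]=[CH2:4])=[CH:1]/[CH:6]=[CH2:8].O=[S:7]=O`: C4-S7 and C8-S7 break, and no bond forms between atoms that were apart.

The step drawn here, read from left to right, is a cheletropic loss of sulfur dioxide from a 2,7-dihydrothiepine 1,1-dioxide to a hexa-1,3,5-triene whose middle double bond is cis along the chain.

My notes on the drawing: the reactant `CC(C)C[C:2]1=[CH:9][CH2:4][S:7](=O)(=O)[CH2:8][CH:6]=[CH:1]1` is a seven-membered ring in which S7, carrying two doubly bonded oxygens, stands between the methylene carbons C4 and C8. Going round from C4, the ring atoms are C9, C2, C1, C6 and C8. C9-C2 and C1-C6 are drawn double, and the single bond C2-C1 links them. C2 carries an isobutyl group through that group's methylene carbon, while C9, C1 and C6 carry one hydrogen each. The products are the open-chain triene `[CH2:8]=[CH:6]/[CH:1]=[C:2](\[CH:9]=[CH2:4])CC(C)C` and `O=[S:7]=O`, the latter holding S7 and its two oxygens. C4-C9 rises to a double bond, C2-C1 rises to a double bond, and C6-C8 rises to a double bond. C9-C2 drops to a single bond, and C1-C6 drops to a single bond. C4 and C8 end up as the two methylene termini of the chain. On C2-C1 in the triene, C2 holds the C9-C4 vinyl arm and C1 holds the C6-C8 vinyl arm.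

Every barrier here is an electronic energy at B3LYP-D3(BJ)/def2-SVP; a barrier is counted from the reactant at its lowest located minimum; the structures are the gas-phase ones throughout, and a solvent model is laid on them in single-point calculations. From the gas phase to a conductor-like polarizable continuum model of toluene this step's barrier goes from 20.8 kcal/mol to 21.4 kcal/mol, and the shift is +0.6 kcal/mol. With 137 steps of this class counted, this change of medium moves the barrier by +0.6 kcal/mol in the median; +0.1 kcal/mol to +0.8 kcal/mol covers eight of ten steps; this step is one of the counted; it lies within that span. Turning to a further step of this class, add 0.6 kcal/mol to its barrier in the gas phase to estimate the one in the conductor-like model of toluene, in most cases within 0.5 kcal/mol, the farthest that the span runs from its median; no error of a continuum model is in that margin, only the spread of the shift; with 0.5 kcal/mol of margin on 0.6 kcal/mol, eight cases of ten share the sign of the shift, while its size runs from +0.1 kcal/mol to +0.8 kcal/mol. For the step at hand, 20.8 kcal/mol plus 0.6 kcal/mol gives 21.4 kcal/mol, the very value computed in the conductor-like model of toluene, to the tenth; without the 0.6 kcal/mol of the rule the gap is 0.6 kcal/mol.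

How often such an estimate holds was counted on some computed cases of the class; for further cases it may hold less often.

With the geometries unchanged, a better level, ωB97M-V/def2-TZVP, gives this step a gas-phase barrier of 37.1 kcal/mol.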